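Student: How does the isopropyl group get from carbon to nitrogen in this molecule, and how high is the climb?

Start with what the drawing shows. The reactant is `C=[N:9]/C(N)=[CH:1]\[CH:6](C)C`. C1 is a vinylic carbon that carries one hydrogen and the isopropyl carbon C6, which itself bears two methyl groups. C1 is doubly bonded to a central carbon, and that carbon holds an amino group and the nitrogen N9. N9 in turn is doubly bonded to a terminal methylene group. The product is `[H]/[C-:1]=C(\N)[N+:9](=C)[CH:6](C)C`. There C6 sits on N9, which now has a formal positive charge, and C1 is drawn with a formal negative charge. Two bonds are involved: C6-C1 breaks and C6-N9 forms. C6, C1, the central carbon and N9 make up a ring of four atoms at the transition state.

What would one expect from the structures alone? The forecaster reasoned that the isopropyl carbon would travel as a partly cationic fragment, with the electron pair expected to stay on C1. It reasoned that a charge-separated product should lie high above the neutral reactant, so the transition state was expected to come late. The forecaster thought that a shift of a saturated carbon across so short a framework should be awkward and costly, and it expected the secondary carbon to ease the cost somewhat. The forecaster argued that C6 could tolerate a cation-like state, so the old bond to C1 should change before the new bond to N9. The forecaster pictured all of this as one continuous stage through a single transition state.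

Now walk along the path. Two conventions come in at this point. For the energies, the level is B3LYP-D3(BJ)/def2-SVP in the gas phase and the energies are given in electronic energy, unless something else is named; a barrier is counted from the minimum at the reactant end of the path. For the bonds, bond orders are Wiberg bond orders in the IAO basis.

Look at where C6 stands between its two partners at the start of the stretch: 3% into the stretch of the path in which the bonds change, the electronic energy at B3LYP-D3(BJ)/def2-SVP in the gas phase stands at 44.0 kcal/mol above the minimum at the reactant end of the path; C6-N9 is 2.40 Å long (bond order 0.02), C6-C1 is 1.79 Å long (0.92).

Next, look for the top of the profile. The calculation gives a barrier of 102.5 kcal/mol in electronic energy above the minimum at the reactant end of the path at B3LYP-D3(BJ)/def2-SVP in the gas phase. On the same geometries the calculation gives a barrier of 107.1 kcal/mol in electronic energy above the minimum at the reactant end of the path at ωB97M-V/def2-TZVP//B3LYP-D3(BJ)/def2-SVP in the gas phase. On the height of the climb: the blind forecast of 55.0 kcal/mol for the barrier in electronic energy above the minimum at the reactant end of the path at B3LYP-D3(BJ)/def2-SVP in the gas phase came out 47.5 kcal/mol too low.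

Where on the path does that top lie? In the calculation, the transition state comes at 59% of the stretch of the path in which the bonds change. On its position: the blind forecast that the transition state would be late does not hold: judged by how far the bond changes have come, the transition state is central.

Beyond the top, look again at the two distances from C6 and at the energy: 75% into the stretch of the path in which the bonds change, the electronic energy at B3LYP-D3(BJ)/def2-SVP in the gas phase stands at 97.7 kcal/mol above the minimum at the reactant end of the path; C6-N9 is 1.93 Å long (bond order 0.62), C6-C1 is 2.55 Å long (0.14).

How do the two bonds share the work? In the calculation, C6-C1 reaches half of its change at 49% of the stretch of the path in which the bonds change, and C6-N9 reaches half of its change at 64% of that stretch. On the sequence: the blind forecast that C6-C1 would change before C6-N9 along the path has the numbers leaning in its favour: they put C6-C1 ahead, though not by enough on every measure for a firm call. On the shape of the path: the forecast that the path would run in one stage holds: along the path the bonds change in one stage.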